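`[CH:2]#[N+:1][NH-:6].N#Cc1cccc([C:4]#[CH:8])c1>>N#Cc1cccc(-[c:4]2[nH:6][n:1][cH:2][cH:8]2)c1`

`[CH:2]#[N+:1][NH-:6].Fc1c(F)c(F)c([C:4]#[CH:8])c(F)c1F>>Fc1c(F)c(F)c(-[c:4]2[nH:6][n:1][cH:2][cH:8]2)c(F)c1F`

One class holds both reactions shown: taken from left to right as drawn, either one is a 1,3-dipolar cycloaddition of a nitrile imine to an alkyne.

Both reactions share one partner on the left-hand side, the nitrile imine `[CH:2]#[N+:1][NH-:6]`: C2 is triple-bonded to N1, N1 carries a formal plus charge, and N6, singly bonded to N1, carries a formal minus charge. Beside it stands a terminal alkyne with the triple bond C8-C4, a hydrogen on C8 and a substituted benzene ring on C4: `C#Cc1cccc(C#N)c1` in the 3-cyanophenyl member, `C#Cc1c(F)c(F)c(F)c(F)c1F` in the pentafluorophenyl member.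

The right-hand side is a single molecule each time: `N#Cc1cccc(-[c:4]2[cH:8][cH:2][n:1][nH:6]2)c1` in the 3-cyanophenyl member, `Fc1c(F)c(F)c(-[c:4]2[cH:8][cH:2][n:1][nH:6]2)c(F)c1F` in the pentafluorophenyl member. Each of these products has a five-membered ring that the left-hand side lacks. Its atoms, in ring order, are C4, N6, N1, C2 and C8. Two bonds are new on the right-hand side, C2-C8 and N6-C4, and the drawing shows no bond gone outright. C2-N1 and C8-C4 are triple bonds on the left-hand side and ring bonds on the right-hand side, and the formal charges on N1 and N6 are gone.

The one thing changed between the members is the group on C4. It sits on that atom on both sides, directly on a carbon that takes the new bond N6-C4. In the 3-cyanophenyl member, the cyano group stands further off, on the benzene ring, with one ring carbon between its own carbon and the ring carbon bonded to C4. In the pentafluorophenyl member, fluorine stands on all five remaining ring carbons, among them the two right next to the ring carbon bonded to C4.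

Lower means further towards the negative; at 1.0 kcal/mol or less apart, two reaction energies are too close to call; reactants and products keep the structures optimised at B3LYP-D3(BJ)/def2-SVP, where their harmonic frequencies are computed as well; the four reaction energies are computed at B3LYP-D3(BJ)/def2-SVP for the gas phase; a reaction energy is, for both members, the difference between the separate, relaxed molecules of the two sides, left-hand side subtracted from right-hand side; each free energy is that of ideal gases at 1 atm and 298.15 K; a product that is one molecule has less free motion than the two reactants had, and only the free energy counts that loss of entropy.

The 3-cyanophenyl member's reaction energy in electronic energy amounts to -110.5 kcal/mol, the pentafluorophenyl member's to -112.6 kcal/mol; the two differ by 2.1 kcal/mol, with the pentafluorophenyl member the lower.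

Taken in free energy, the reaction energy is -90.9 kcal/mol in the 3-cyanophenyl member's case and -93.7 kcal/mol in the pentafluorophenyl member's; the pentafluorophenyl member's reaction energy is the lower of the two, by 2.8 kcal/mol.

The pentafluorophenyl member's reaction energy less the 3-cyanophenyl member's equals the energy of an exchange on paper, in which the pentafluorophenyl member's reaction runs forwards and the 3-cyanophenyl member's backwards.

From electronic energy to free energy, +19.6 kcal/mol is the shift of the 3-cyanophenyl member's reaction energy and +18.9 kcal/mol that of the pentafluorophenyl member's; the difference reads -2.1 kcal/mol in electronic energy and -2.8 kcal/mol in free energy and so changes by 0.7 kcal/mol.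

For 190 counted pairs from 199 reactions of the class, the median sizes are 19.4 kcal/mol for the shift of a reaction energy and 0.5 kcal/mol for the change of a difference; in eight pairs out of ten the change stays at 1.0 kcal/mol or less; ranking is possible in electronic energy for 136 pairs: in free energy the ranking comes out the same in 130, opposite in 1, too close to call in 5; this pair was itself counted for the class.

If a pair is a new one of this class, the difference in free energy can be put equal to the one in electronic energy, a rule that is off by 1.0 kcal/mol or less eight times out of ten; the lower member stays the lower in 130 of 136 pairs that can be ranked; single reaction energies are shifted at least twice as much, 19.4 kcal/mol against 0.5 kcal/mol in the median; the 1.0 kcal/mol reflects how the differences scatter, not how accurate the harmonic treatment is.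

In this pair the difference changes by 0.7 kcal/mol, within the rule's 1.0 kcal/mol; the ranking is the same both times: the pentafluorophenyl member lies lower in electronic energy and in free energy.

How often such an estimate holds was counted on some computed cases of the class; for further cases it may hold less often.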